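`Cc1c[o+][c-:13][n:6]1[C:1]#N>>Cc1co[c:13]([C:1]#N)[n:6]1` is the first reaction and `[H]/[N:8]=[N:2]/C(C)(C)C[CH2:9][OH:10]>>CC(C)(C[CH:9]=[O:10])[NH:2][NH2:8]` is the second reaction. Which has the higher barrier in electronic energy, the shift of a cyano group from a ring nitrogen to a ring carbon or the handing over of two hydrogen atoms from an alcohol end to a diazene end, and does the gap between them stay once the barriers are told as free energies?

Start with the first reaction. Its reactant `Cc1c[o+][c-:13][n:6]1[C:1]#N` is a five-membered ring of three carbon atoms, one oxygen and one nitrogen. One ring carbon bears a methyl group, and its neighbour on the oxygen side bears the one ring hydrogen. On its other side the methyl-bearing carbon is bonded to N6. N6 carries a cyano group, attached through the carbon C1. C13 is the ring carbon between N6 and the oxygen. In the drawing it has no substituent and no hydrogen. It bears a negative formal charge, the oxygen next to it bears the positive one, and the molecule as a whole is neutral.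

What happens is a move over one position. N6-C1 breaks and C13-C1 forms, and the cyano group ends up on the carbon next door. The triple bond from C1 to its own nitrogen is drawn alike on both sides. The atoms C1, N6 and C13 are the reacting atoms, and at the saddle point they form a ring of three. The product `Cc1co[c:13]([C:1]#N)[n:6]1` keeps the five-membered ring and the methyl group in its place, has the cyano group on C13 and a bare N6, and is drawn free of formal charges.

The second reaction starts from an open chain, `[H]/[N:8]=[N:2]/C(C)(C)C[CH2:9][OH:10]`. At one end stands a diazene group: N8, which bears one hydrogen, is doubly bonded to N2. N2 is attached to a carbon that bears two methyl groups. From that carbon a methylene group runs on to C9. C9 carries two hydrogen atoms, one of them H9, and the hydroxyl group made of O10 and H10. The molecule is a primary alcohol at one end and a diazene at the other.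

Two bonds break and two form. C9-H9 breaks and N2-H9 forms; O10-H10 breaks and N8-H10 forms. C9-O10 rises to a double bond, and N2-N8 drops to a single bond. The atoms N2, H9, C9, O10, H10 and N8 are the reacting atoms, and they form a ring of six at the saddle point. The product `CC(C)(C[CH:9]=[O:10])[NH:2][NH2:8]` has an aldehyde group where the alcohol was and a hydrazine group where the diazene was, with one hydrogen on N2 and two on N8. In plain words, the alcohol end has been oxidised and the nitrogen-nitrogen double bond reduced, all within one molecule.

Read side by side, the drawings have some things in common. Each has one molecule on the left and one on the right, and each hands something from one atom to another across a ring of reacting atoms. Much else differs. One substrate is a ring with formal charges drawn on it, the other an uncharged chain. One moves a carbon group and leaves every bond to hydrogen where it was; the other moves two hydrogen atoms and changes two functional groups. The ring compound has four bonds to hydrogen, three in the methyl group and one on the ring. The chain has twelve: six in the two methyl groups, two in the methylene group, two on C9, one on O10 and one on N8. On the point of hydrogen, one or more of the bonds that form or break in the second reaction end at a hydrogen atom, in the first reaction none does; both start from one molecule and end as one.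

All barriers here stand at ωB97M-V/def2-TZVP on geometries from B3LYP-D3(BJ)/def2-SVP in the gas phase; each barrier is counted from the minimum at the reactant end of the path. Temperature 298.15 K; zero-point and thermal terms from a frequency calculation at B3LYP-D3(BJ)/def2-SVP. The first reaction's barrier in kcal/mol: electronic energy 43.9; with zero-point energy 42.5; enthalpy 42.2; free energy (harmonic, 1 atm) 42.7; free energy (low modes after Grimme, 1 M) 42.7. For the second reaction, in kcal/mol: 45.1 in electronic energy, 41.1 with zero-point energy, 40.3 as an enthalpy, 42.0 as a free energy (harmonic, 1 atm), 42.1 as a free energy (low modes after Grimme, 1 M). A move of the standard state from 1 atm to 1 M changes neither free-energy barrier: one species goes in and one saddle point comes out in each reaction. What is left of the last step once the standard state is set aside, 0.0 in the first reaction and +0.1 kcal/mol in the second, is the low modes' treatment after Grimme.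

For the cyano shift and the double hydrogen transfer set side by side, in electronic energy the second reaction's barrier is the higher by 1.2 kcal/mol; in free energy (low modes after Grimme, 1 M) the two lie within 1.0 kcal/mol of each other: the gap has closed to within that mark. Three atoms, C1, N6 and C13, make up the ring of reacting atoms in the cyano shift, and among the 665 reactions from one molecule with no hydrogen among the atoms whose bonds form or break, whose changing bonds close a ring of three, the zero-point step has a median of -1.8 and its first and last tenth at -2.6 and -1.0 kcal/mol: the first reaction's, -1.4 kcal/mol, lies between these two tenths. With H9 and H10 in its ring of six reacting atoms, the hydrogen transfer has a group of its own: -4.0 kcal/mol is the second reaction's zero-point step; the 1,084 reactions from one molecule with a hydrogen among the atoms whose bonds form or break, whose changing bonds close a ring of six, have a median of -3.9, with the first tenth at -5.4 and the last at -2.1 kcal/mol: it lies between the two tenths. One reaction moves a cyano group, the other moves two hydrogen atoms, and the calculation finds that zero-point energy shifts the second reaction's barrier by -4.0 and the first reaction's by -1.4 kcal/mol; 2.6 kcal/mol lies between the two steps, and the lower one is the second reaction's. Counting off the drawings gave four bonds to hydrogen in the ring compound and twelve in the chain, and above 2,500 cm-1 the first reaction has four modes in the reactant and four at the saddle point, the second twelve and ten; in both the first count equals the number of bonds to hydrogen atoms. For the cyano shift and for the hydrogen transfer in turn, the modes above 2,500 cm-1 move the first reaction's barrier by 0.0 and the second's by -9.5 kcal/mol: the second reaction's part is the lower by 9.5 kcal/mol; all other modes together move the first's by -1.4 and the second's by +5.5 kcal/mol. Pairs built like the present one, with a hydrogen moving in one partner alone, have been counted too: as in 79 of 100 pairs of this kind, the reaction with a hydrogen among the atoms whose bonds form or break has the lower zero-point step. The modes above 2,500 cm-1 are the stretches of the bonds to hydrogen; in the second reaction the two bonds to hydrogen that break have no such stretch at the saddle point, and these stretches' zero-point energy comes off the barrier.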